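`[RhH2+:5]<-1<-2(<-[OH:7]C)(<-[CH2:6]=[CH:1]1C[C@H]([C@H]1CC[C@@H]3[C@@]1(O)C(=C)C(=[O:2])C3)O)<-[P:4](C)(CC[P:3]2(C)C)C>>[RhH+:5]<-1(<-[P:3](C)(CC[P:4]1(C)C)C)([C@H:1]([CH3:6])C[C@H]([C@@H]1[C@@]2(O)[C@@H](CC1)CC(C2=C)=[O:2])O)<-[OH:7]C` Start at the far end of the drawn structure, at the ketone oxygen O2, on a five-membered ring that carries an exocyclic methylene beside the carbonyl. That ring is fused to a neighbouring five-membered ring, and a fusion carbon bears a hydroxyl group. From the neighbouring ring a chain runs through a carbinol carbon and a methylene to the terminal alkene C1-C6, and this alkene is held side-on by Rh5. A neural network potential named OrbMol v2 supplied energies and structures. In the starting complex Rh5 bears bis(dimethylphosphino)ethane and methanol. The diphosphine closes a five-membered chelate ring through P3 and P4, and the methanol lends its oxygen. What happens here is an insertion of an alkene into one rhodium-hydrogen bond of a cationic dihydride. At the end C1 is bonded to Rh5, C6 is a methyl carbon carrying the former H5, and the other hydride stays on the metal. C6-H5 forms, and Rh5-H5 and Rh5-C6 pass into an agostic contact.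

Is the alkene poised for transfer from the outset? At the start the alkene is already lined up with the bond from Rh5 to H5. How many ligand arrangements were examined? One arrangement of the ligands was computed. Is an anion present? The whole is a singly charged cation, treated without a counterion. Does H5 leave the metal entirely? At the end H5 and C6 are held by Rh5 in an agostic contact that is not drawn. In the product form C6-H5 stands at 1.18 Å. No length is given for C6-H5 at the saddle, where the method is less sure.

Rh5-H5 is 1.58 Å in the reactant form, 1.64 Å at the saddle and 1.88 Å in the product form. Rh5-C6 stands at 2.24 Å at the saddle, against 2.25 Å in the reactant form and 2.33 Å in the product form. Rh5-C1 is 2.13 Å at the transition state and 2.06 Å in the product form. C1-C6 reads 1.43 Å at the saddle point, against 1.37 Å in the reactant form and 1.50 Å in the product form. In the reactant form Rh5-P3 is 2.36 Å, at the saddle point 2.30 Å, in the product form 2.21 Å. Rh5-P4 comes to 2.31 Å at the saddle, against 2.26 Å in the reactant form and 2.36 Å in the product form. Does H7 of the methanol stay in reach of the ketone oxygen throughout? The distance H7···O2 measures 1.8 Å in the transition state, against 1.9 Å in the reactant form and 1.8 Å in the product form.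

OrbMol v2 approximates ωB97M-V/def2-TZVPD, and a small network trained at this level on like steps corrected the electronic energies. Electronic energies contain no zero-point energy, while a hydrogen moves in this step. Energies are gas-phase electronic energy, measured from the starting form. The path crosses a barrier that comes to 6.4 kcal/mol. The path began from a single starting conformer. The second minimum sits 1.6 kcal/mol above the first, leaving a barrier that comes to 4.8 kcal/mol for the way back.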